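`O=C1CC[N+:3](=[CH2:7])[N-:4]1.COC[CH:6]=[CH2:9]>>COC[C@@H:6]1[N:4]2C(=O)CC[N:3]2[CH2:7][CH2:9]1`

`O=C1CC[N+:3](=[CH2:7])[N-:4]1.C[CH:6]=[CH2:9]>>C[C@@H:6]1[N:4]2C(=O)CC[N:3]2[CH2:7][CH2:9]1`

Taken from left to right as drawn, each of the two reactions is a 1,3-dipolar cycloaddition of an azomethine imine to an alkene.

The same azomethine imine stands on the left-hand side of the methoxymethyl member and of the methyl member: a five-membered ring of a carbonyl carbon, two methylene carbons and the neighbouring nitrogens N3 and N4. N3 carries the positive charge and a double bond out of the ring to the methylene carbon C7; N4 carries the negative charge and is bonded to the carbonyl carbon. Beside it stands a terminal alkene, with C9 as its methylene end and C6 as the carbon that bears the group. The right-hand side of each reaction is one neutral molecule: two five-membered rings sharing the bond between the two nitrogens. The new ring runs N3, N4, C6, C9, C7. Two bonds form, C7-C9 and N4-C6. C7-N3 drops to a single bond, and so does C9-C6; both formal charges are gone. The one group that is changed is methoxymethyl in the methoxymethyl member and methyl in the methyl member. On both sides it stands directly on C6, an atom whose bonds change: an alkene carbon on the left, a ring carbon bonded to N4 on the right. The oxygen of the methoxymethyl group is one carbon removed from C6.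

Reaction energies are ranked with their signs, the more negative being the lower, and not ranked at 1.0 kcal/mol or less apart; gas phase and electronic energy are common to the four reaction energies; either member's reaction energy is a difference between the separate, relaxed molecules of the two sides: right-hand side less left-hand side; reactants and products keep the structures optimised at B3LYP-D3(BJ)/def2-SVP, at whichever level their energy is computed.

The reaction energies at M06-2X/def2-TZVP are -45.8 kcal/mol (the methoxymethyl member) and -43.9 kcal/mol (the methyl member); the difference comes to 1.9 kcal/mol, and the lower value belongs to the methoxymethyl member.

At ωB97M-V/def2-TZVP the reaction energy of the methoxymethyl member is -48.9 kcal/mol and that of the methyl member -46.7 kcal/mol: the methoxymethyl member is lower in reaction energy by 2.2 kcal/mol.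

The difference, the methyl member's reaction energy less the methoxymethyl member's, is itself a reaction energy: that of a formal exchange, the methyl member's reaction run forwards and the methoxymethyl member's run backwards.

The methoxymethyl member's reaction energy shifts by -3.1 kcal/mol between M06-2X/def2-TZVP and ωB97M-V/def2-TZVP; the methyl member's shifts by -2.8 kcal/mol; the difference was +1.9 kcal/mol and becomes +2.2 kcal/mol: a change of 0.3 kcal/mol.

Within the class (288 counted pairs from 303 reactions), this change of level shifts a reaction energy by 2.9 kcal/mol and the difference within a pair by 0.2 kcal/mol, median sizes; in eight pairs out of ten the difference changes by at most 0.5 kcal/mol; a lower member can be named at M06-2X/def2-TZVP in 196 pairs: at ωB97M-V/def2-TZVP the same member is lower in 187, the other in none, and the call is too close in 9; this pair was itself counted for the class.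

On a further pair from this class, the difference at M06-2X/def2-TZVP serves as the estimate at ωB97M-V/def2-TZVP, to within 0.5 kcal/mol eight times out of ten; of the 196 ranked pairs the ranking survives in 187; single reaction energies are shifted at least twice as much, 2.9 kcal/mol against 0.2 kcal/mol in the median; the 0.5 kcal/mol reflects how the differences scatter, not how accurate either level is.

In this pair the difference changes by 0.3 kcal/mol, within the rule's 0.5 kcal/mol; and the methoxymethyl member keeps the lower reaction energy from M06-2X/def2-TZVP to ωB97M-V/def2-TZVP.

How often such an estimate holds was counted on some computed cases of the class; for further cases it may hold less often.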